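One bond has to be made and one broken in `CC(=O)c1cccc[c:2]1[N+:4]#[C-:8]>>CC(=O)c1cccc[c:2]1[C:8]#[N:4]`: C2-C8 forms and C2-N4 breaks. As drawn, from left to right, this step is a rearrangement of an isocyanide to a nitrile. What do you have on the left? A six-membered carbon ring with two substituents on neighbouring ring atoms: an acetyl group, whose carbonyl carbon is bonded to the ring, and, at C2, the isocyano group. How is that group attached? C2 is bonded to N4, and N4 is joined by a triple bond to C8, the terminal atom of the group. You will see a formal positive charge on N4 and a formal negative charge on C8, and the molecule as a whole is neutral. And on the right? You have an aryl ketone with a cyano group on the neighbouring ring carbon. C2 is bonded to C8, and N4 is now the terminal atom, triple-bonded to C8. Neither of these two atoms carries a formal charge. How many neighbours does each reacting atom have? On the left, C8 has one and N4 has two; on the right, C8 has two and N4 has one. One set of geometries, optimised at B3LYP-D3(BJ)/def2-SVP, serves both levels; the energies are electronic, in the gas phase; by reaction energy is meant the difference between the reactant and the product, each at its lowest located minimum. At B3LYP-D3(BJ)/def2-SVP this step's reaction energy is -19.3 kcal/mol; at ωB97M-V/def2-TZVP it is -20.0 kcal/mol: the reaction energy shifts by -0.7 kcal/mol. Among the 192 steps counted for this class, the median shift is -0.5 kcal/mol, with eight of ten between -0.6 kcal/mol and -0.3 kcal/mol; among those counted, this step lies under that span. On a further step of the class, its reaction energy at B3LYP-D3(BJ)/def2-SVP less 0.5 kcal/mol stands for the one at ωB97M-V/def2-TZVP; the margin is 0.2 kcal/mol, that span's farthest reach from its median; that margin is on the change of level alone. For this step the rule yields -19.3 kcal/mol less 0.5 kcal/mol, that is -19.8 kcal/mol; at ωB97M-V/def2-TZVP the calculation gives -20.0 kcal/mol, a gap of 0.2 kcal/mol, inside the margin; a step beyond the span's end nearer the median can still lie inside the margin, which is the span's longer side.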